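`O=[C:2]1[C@H:6]2[C@@H](Oc3ccccc3)C[C@H:3]([CH:5]=[CH:7]2)[O:4]1`

The bonds at stake are C6-C2 and C3-O4, in the reaction `O=[C:2]1[C@H:6]2[C@@H](Oc3ccccc3)C[C@H:3]([CH:5]=[CH:7]2)[O:4]1>>O=[C:2]=[O:4].c1ccc(O[C@H]2C[CH:3]=[CH:5][CH:7]=[CH:6]2)cc1`. As drawn, from left to right, this step is a retro-Diels-Alder loss of carbon dioxide from the bicyclic adduct of a 2-pyrone and an alkene. The reactant `O=[C:2]1[O:4][C@H:3]2[CH:5]=[CH:7][C@@H:6]1[C@@H](Oc1ccccc1)C2` is a bicycle with C3 and C6 as its bridgeheads, each bearing one hydrogen. Three two-atom bridges join them: the ester bridge of C2 and O4, the alkene bridge of C5 and C7, and a saturated bridge of a methylene carbon and a carbon that carries the phenoxy group. Any two of these bridges, with the bridgeheads, make a six-membered ring. C2 holds a carbonyl oxygen and is bonded to C6 on one side and to O4 on the other, while O4 is bonded to C3. The phenoxy-bearing carbon is the neighbour of C6, and the methylene carbon is the neighbour of C3. C6-C2 breaks, and C3-O4 breaks. The carbon and the two oxygens of the ester bridge make up `O=[C:2]=[O:4]`, in which O4-C2 rises to a double bond. In the six-membered carbon ring of `[CH:5]1=[CH:3]C[C@H](Oc2ccccc2)[CH:6]=[CH:7]1`, C5-C3 rises to a double bond, C6-C7 rises to a double bond, and C7-C5 drops to a single bond. The four carbons C3, C5, C7 and C6 form a diene in that ring. A solvent model enters by single points alone, on the geometries optimised in the gas phase; the barriers told here are electronic energies, all at B3LYP-D3(BJ)/def2-SVP; the zero of every barrier is the reactant at its lowest located minimum. This step's barrier stands at 29.6 kcal/mol in a conductor-like polarizable continuum model of acetonitrile and at 29.9 kcal/mol in the SMD (solvation model based on density) continuum model of acetonitrile, and the shift is +0.3 kcal/mol. In the class as counted, 400 steps, the shift of the barrier has +0.3 kcal/mol as its median and +0.1 kcal/mol to +0.4 kcal/mol as the span of eight in ten; this step, itself counted, lies within that span. When a further step of the class is taken up, the class's rule gives that step's barrier in the SMD model of acetonitrile as the one in the conductor-like model of acetonitrile plus 0.3 kcal/mol, the margin being 0.2 kcal/mol (so far does the span reach from its median); such a margin leaves each model's own error aside; at 0.2 kcal/mol the margin is over half of the median's 0.3 kcal/mol: the rule says which way the barrier shifts rather than how far. For the step at hand, 29.6 kcal/mol plus 0.3 kcal/mol gives 29.9 kcal/mol, the very value computed in the SMD model of acetonitrile, to the tenth; without the 0.3 kcal/mol of the rule the gap is 0.3 kcal/mol.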